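The bonds that have to be made and broken can be read from the labelled reaction `C[O:2][C@@:8]1(COC(F)(F)F)[N:9]=[N:1]1>>C[O:2][C:8]COC(F)(F)F.[N:9]#[N:1]`. The step drawn here, read from left to right, is a loss of dinitrogen from a diazirine to a carbene. The reactant contains a three-membered ring of the atoms C8, N9 and N1: C8 is bound to each of the two nitrogen atoms by a single line as drawn, and the two nitrogen atoms are joined to each other by a double line. C8 is the one carbon of the ring, and it carries both substituents of the molecule. One is a methoxy group, attached through O2, whose other neighbour is a methyl carbon. The other is a chain that starts with a methylene carbon bound to C8, continues to an ether oxygen and ends in a trifluoromethyl group. N9 and N1 carry no substituent, and the drawing places no formal charge on any atom.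

Two bonds break, C8-N9 and C8-N1, and both have C8 at one end. No bond forms between atoms that are apart in the reactant. N9 and N1 remain joined to each other: N9-N1, a double bond in the ring, is a triple bond in the dinitrogen molecule on the right of the arrow. O2-C8 is drawn as a single bond on both sides. The methyl carbon, the methylene carbon, the ether oxygen and the trifluoromethyl group keep their drawn connections throughout, and one molecule gives two. New in the organic product is the open chain at C8, which now has just two neighbours, O2 and the methylene carbon, and bears no hydrogen.

B3LYP-D3(BJ)/def2-SVP, gas phase, for energies, geometries and harmonic frequencies alike; in this class one molecule passes through the saddle point, and both barriers count from the reactant at its lowest located minimum. Vibrations keep half a quantum each even at absolute zero: the zero-point energy; its change on the way to the saddle point goes into the barrier. 24.3 kcal/mol in electronic energy, 22.4 kcal/mol with zero-point energy: a correction of -1.9 kcal/mol. Over 53 counted reactions of the class: a median of -2.0 kcal/mol, -2.4 kcal/mol to -1.7 kcal/mol for four in five. What to try on a further reaction of the class: take off 2.0 kcal/mol, allow a margin of 0.4 kcal/mol; at least four cases in five stayed inside that. Here: 24.3 kcal/mol less 2.0 kcal/mol leaves 22.3 kcal/mol, against 22.4 kcal/mol computed: 0.1 kcal/mol apart, inside the margin.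

How often such an estimate holds was counted on some computed cases of the class; for further cases it may hold less often.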